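`CC[C:1]#[N+:8][CH2-:9].COC[CH:2]=[CH2:3]>>CC[C:1]1=[N:8][CH2:9][C@@H:2](COC)[CH2:3]1`

`[CH:1]#[N+:8][CH2-:9].COC[CH:2]=[CH2:3]>>COC[C@@H:2]1[CH2:9][N:8]=[CH:1][CH2:3]1`

Taken from left to right as drawn, the one reaction is a 1,3-dipolar cycloaddition of a nitrile ylide to an alkene and so is the other.

An ethyl group on C1 in the ethyl member and a hydrogen atom on C1 in the hydrogen member: that is the single change between the two drawings. The left-hand side of each reaction holds two molecules. One is the nitrile ylide, a chain of the three atoms C1, N8 and C9, with a carbon-nitrogen triple bond, a formal positive charge on N8 and a formal negative charge on the methylene end C9. The other is the alkene, with the double bond C3-C2 and a methoxymethyl group on C2. The right-hand side of each reaction holds one molecule, with a five-membered ring that contains one nitrogen atom. In both members, the right-hand side has the new bonds C1-C3 and C9-C2, and C3-C2 drops to a single bond. The carbon-nitrogen triple bond gives way to a carbon-nitrogen double bond, and the two formal charges are gone. The changed group stands directly on C1, an atom whose bonds change, on both sides of each reaction.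

For both members the reaction energy is taken between the separate, relaxed molecules of the two sides, right-hand side less left-hand side; the same structures, those optimised in the gas phase, are used in both media; what is compared throughout is the electronic reaction energy at B3LYP-D3(BJ)/def2-SVP; lower means further towards the negative; at 1.0 kcal/mol or less apart, two reaction energies are too close to call. In the gas phase the reaction energy of the ethyl member is -73.4 kcal/mol and that of the hydrogen member -72.3 kcal/mol; the two differ by 1.1 kcal/mol, with the ethyl member the lower. The reaction energies in a conductor-like polarizable continuum model of acetonitrile are -72.9 kcal/mol (the ethyl member) and -71.5 kcal/mol (the hydrogen member): the ethyl member is lower in reaction energy by 1.4 kcal/mol. Subtracting the ethyl member's reaction energy from the hydrogen member's gives the energy of a formal exchange: the hydrogen member's reaction forwards, the ethyl member's backwards. The step from the gas phase to the conductor-like model of acetonitrile changes the reaction energy of the ethyl member by +0.5 kcal/mol and that of the hydrogen member by +0.8 kcal/mol; with its sign, the difference is +1.1 kcal/mol before and +1.4 kcal/mol after the change, 0.3 kcal/mol apart. From 176 reactions of this class 149 pairs were formed and counted: signs aside, the median is 0.5 kcal/mol for a reaction energy's shift and 0.4 kcal/mol for a difference's change, and 0.6 kcal/mol bounds the change in eight pairs out of ten; ranking is possible in the gas phase for 115 pairs: in the conductor-like model of acetonitrile the ranking comes out the same in 111, opposite in none, too close to call in 4; this pair was itself counted. If the pair is a new one of this class, the difference in the conductor-like model of acetonitrile can be put equal to the one in the gas phase, a rule that is off by 0.6 kcal/mol or less eight times out of ten; the ranking is kept in 111 of 115 ranked pairs; one reaction energy alone shifts by 0.5 kcal/mol in the median, more than the 0.4 kcal/mol of a difference but short of double; whether the continuum model is right in itself, these counts do not say. For this pair the rule is off by 0.3 kcal/mol, a miss within the 0.6 kcal/mol that covers eight pairs in ten; and the ethyl member keeps the lower reaction energy from the gas phase to the conductor-like model of acetonitrile.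

How often such an estimate holds was counted on some computed cases of the class; for further cases it may hold less often.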